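Three bonds have to change in `C[Se@@:7](=[O:8])[C:9](C)(CC1CC1)[CH3:2]>>C[Se:7][OH:8].C[C:9](CC1CC1)=[CH2:2]`: H2-O8 must form, while H2-C2 and C9-Se7 must break. As drawn, from left to right, this step is a selenoxide syn elimination. The reactant `C[Se@@:7](=[O:8])[C:9](C)([CH3:2])CC1CC1` is a selenoxide: Se7 carries a methyl group, the doubly bonded O8 and the carbon C9, and it is drawn as a stereocentre. C9 bears Se7, a methyl group, a cyclopropylmethyl group and a further methyl group, C2. One of the hydrogens on C2 is H2, the atom that passes to O8. The oxygen and this hydrogen belong to the same molecule, with C9 as the link between Se7 and C2. Two molecules come out of the one. In `C[Se:7][OH:8]`, a selenenic acid, Se7 is singly bonded to O8, and O8 now bears the former H2. In `[CH2:2]=[C:9](C)CC1CC1`, C2-C9 rises to a double bond, which makes C2 a methylene end and leaves C9 with a methyl group and the cyclopropylmethyl group beside it. Both barriers are electronic energies in the gas phase, counted from the reactant at its lowest located minimum, on geometries from B3LYP-D3(BJ)/def2-SVP. This step's barrier is 26.2 kcal/mol at M06-2X/def2-TZVP and 26.6 kcal/mol at ωB97M-V/def2-TZVP: it moves by +0.4 kcal/mol. The moves of 151 steps computed alike in its class have the median +0.7 kcal/mol; the middle eight tenths reach from +0.4 kcal/mol to +1.1 kcal/mol: this step lies at the lower edge of that span. For a next step of this class computed alike, add the class's median to its barrier at M06-2X/def2-TZVP and allow 0.4 kcal/mol either way for the barrier at ωB97M-V/def2-TZVP: the sum lay that near in eight of ten or more of the steps counted. This step's own barriers, 26.2 kcal/mol at M06-2X/def2-TZVP and 26.6 kcal/mol at ωB97M-V/def2-TZVP, differ by 0.4 kcal/mol; the sum comes to 26.9 kcal/mol with the median, 0.3 kcal/mol away: within the allowance. This step is one of the 151 steps counted.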